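Can you walk me through this step, `CO[C:9]1=[C:7](c2ncco2)[CH2:6][O:3][C:5](=O)[CH2:4]1>>CO[C:9]([C:7](c1ncco1)=[CH2:6])=[CH2:4].O=[C:5]=[O:3]`, and tell me how high its barrier is?

Begin with the bonds that break: C4-C5 and C6-O3. Those are the two bonds that are lost, and every other change sits on a bond that already stands in the reactant.

Let us read the reactant, `CO[C:9]1=[C:7](c2ncco2)[CH2:6][O:3][C:5](=O)[CH2:4]1`, atom by atom. Its ring has six atoms, running C9, C7, C6, O3, C5, C4, and C4 is bonded back to C9. C9 and C7 share the ring's carbon-carbon double bond. C9 carries the methoxy group. C7 carries an oxazole ring, attached through the carbon between that ring's nitrogen and its oxygen. C6 and C4 are the two methylene carbons of the six-membered ring. C5 is a carbonyl carbon: its doubly bonded oxygen lies outside the ring, and O3 is its singly bonded neighbour inside the ring, so the ring contains an ester group.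

Now cut the ring at C4-C5 and at C6-O3. It falls into two fragments. One contains C5, O3 and the carbonyl oxygen, and the other contains C4, C9, C7 and C6. The three-atom fragment is carbon dioxide, `O=[C:5]=[O:3]`, and in it O3-C5 rises to a double bond. The four-carbon fragment is the diene `[CH2:4]=[C:9](OC)[C:7](=[CH2:6])c1ncco1`. In it C4-C9 rises to a double bond, C7-C6 rises to a double bond, and C9-C7 drops to a single bond. The methoxy group stays on C9 and the oxazole ring stays on C7. Outside the oxazole ring, the reactant has two double bonds and the products have four, two in the diene and two in carbon dioxide. One molecule goes in and two come out.

That leaves the question for the calculation: how high is the saddle point between this ring and the two products?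

No structure was relaxed in a solvent: each number there rests on single points at the gas-phase geometries and is set against the gas phase; energies are electronic, at B3LYP-D3(BJ)/def2-SVP, the barrier counted from the minimum at the reactant end of the path; 0.5 kcal/mol or less counts as about the same.

The calculation finds a barrier of 33.4 kcal/mol in the gas phase.

In acetonitrile the conductor-like model lowers the barrier by 3.1 kcal/mol and SMD lowers it by 2.0 kcal/mol.

In toluene the conductor-like model lowers the barrier by 1.6 kcal/mol and SMD lowers it by 0.7 kcal/mol.

In the conductor-like model the barrier comes out 1.5 kcal/mol lower in acetonitrile than in toluene.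

Charges are IAO charges.

The labelled atoms are C4, C5, C6, C7, C9 and O3 of the reactant as drawn: at them C4-C5 and C6-O3 break, C4-C9, C7-C6 and O3-C5 each rise to a double bond, and C9-C7 drops to a single bond.

Signs aside, the labelled atoms bear 0.28 e more charge at the transition state than at the reactant end of the path.

Of every 100 steps computed alike whose labelled atoms bear over 0.10 e more charge, signs aside, at the transition state, acetonitrile in the conductor-like model lowers the barrier in 64, leaves it about the same in 21 and raises it in 15: this step is one of the 64 with the lower barrier; in SMD acetonitrile lowers this step's barrier.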